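`C[C@@:1]12C[C@@H](C(=O)C(F)(F)F)[C@@H:8]([N:5]=[N:2]1)[N:9]=[N:3]2`

The bridgehead carbon C1 bears a methyl group and the bridgehead carbon C8 bears one hydrogen; the ring carbon next to C8 bears a trifluoroacetyl group, and the ring carbon next to C1 is a methylene group. The reaction as drawn is `C[C@@:1]12C[C@@H](C(=O)C(F)(F)F)[C@@H:8]([N:5]=[N:2]1)[N:9]=[N:3]2>>C[C:1]1=[N:2][N:5]=[CH:8][C@H](C(=O)C(F)(F)F)C1.[N:9]#[N:3]`. In the reactant, three bridges of two atoms each join C1 and C8: the two-carbon bridge, the bridge N2-N5 and the bridge N3-N9. Each nitrogen bridge is drawn with a nitrogen-nitrogen double bond; N2 and N3 stand on C1, and N5 and N9 stand on C8. Any two bridges close a six-membered ring with the two bridgeheads, so the drawing shows a cage of three such rings. The product side shows one six-membered ring and dinitrogen. The atoms N3 and N9 are the ones that depart. C1-N3 breaks and N9-C8 breaks, and these are the two bonds that tie that bridge to the bridgeheads. N3-N9, a double bond in the reactant, rises to a triple bond in dinitrogen. In the ring that stays, C1-N2 rises to a double bond, C8-N5 rises to a double bond, and N5-N2 drops to a single bond. No new link between two atoms appears: of the six bonds that change, two break and four alter their order. The ring of the product runs through C1, N2, N5, C8 and the two carbons of the carbon bridge. C1 and C8 are stereocentres in the reactant as drawn; in the product each is the carbon of a carbon-nitrogen double bond, and the one stereocentre left is the carbon bearing the trifluoroacetyl group. No bond of the methyl group or of the trifluoroacetyl group changes. No structure was relaxed in a solvent: each number there rests on single points at the gas-phase geometries and is set against the gas phase; energies are electronic, at B3LYP-D3(BJ)/def2-SVP, the barrier counted from the minimum at the reactant end of the path; 0.5 kcal/mol or less counts as about the same. In the calculation, this step has a barrier of 9.6 kcal/mol in the gas phase. For acetonitrile, the conductor-like model leaves the barrier unchanged to the tenth of a kcal/mol; SMD raises it by 0.4 kcal/mol: both count as about the same as in the gas phase. For toluene, the conductor-like model raises the barrier by 0.1 kcal/mol; SMD raises it by 0.3 kcal/mol: both count as about the same as in the gas phase. In the conductor-like model the barrier comes out about the same in acetonitrile and in toluene: 0.1 kcal/mol apart. Charges are IAO charges. The labelled atoms are, as drawn, the bridgeheads C1 and C8 and the four nitrogens N2, N3, N5 and N9, and the bonds that change at them are C1-N3, N9-C8, C1-N2, C8-N5, N5-N2 and N3-N9. The labelled atoms bear about as much charge, whatever its sign, at the transition state as at the reactant end of the path. Take 100 steps computed alike whose labelled atoms bear about as much charge, signs aside, at the transition state: acetonitrile in the conductor-like model lowers the barrier in 54 of them, leaves it about the same in 33 and raises it in 13; this step is among the 33 with about the same barrier; in SMD acetonitrile leaves this step's barrier about the same.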